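What do the structures show at the reacting atoms? In `Br[c:2]1o[cH:5][cH:8][cH:9]1` the ring carbon C2 bears the bromine and is joined to the ring oxygen, and C5 is the unsubstituted carbon on the other side of that oxygen. In `C=C[CH:7]=[O:4]` the carbonyl carbon C7 carries a vinyl group and is doubly bonded to O4.

Which bonds must change? The product `C=C[C@H:7]1[C@@H:5]2O[C@@:2](Br)([CH:9]=[CH:8]2)[O:4]1` contains two new bonds: C5-C7 forms and C2-O4 forms. C8-C9 rises to a double bond, and C7-O4 drops to a single bond. The reacting atoms form a ring of six atoms at the transition state, and its shape is endo.

What would one expect for the energies from the structures alone? The forecaster reasoned that the furan ring must give up its cyclic stabilisation. It reasoned that a strong carbonyl double bond is traded for two new single bonds that should repay this poorly. The forecaster thought that a carbonyl group without an acid to polarise it would be a weak partner, and that the vinyl group would give up its conjugation as C7 becomes tetrahedral. Some compensation was expected at C2, which would end up between two oxygens and a bromine. The forecaster concluded that the climb should exceed that of an ordinary furan addition to an alkene, and that the product should lie slightly above the separated molecules.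

How are the energies counted? A convention comes in at this point: unless something else is named, an energy here is an electronic energy at ωB97M-V/def2-TZVP on geometries from B3LYP-D3(BJ)/def2-SVP in the gas phase, and a barrier is counted from the separated molecules.

How high is the climb from the two free molecules? For this saddle point the calculation finds a barrier in electronic energy above the separated molecules at ωB97M-V/def2-TZVP//B3LYP-D3(BJ)/def2-SVP in the gas phase that comes to 26.0 kcal/mol. The blind forecast of 32.0 kcal/mol for the barrier in electronic energy above the separated molecules at ωB97M-V/def2-TZVP//B3LYP-D3(BJ)/def2-SVP in the gas phase lies 6.0 kcal/mol over the calculated value.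

Where does the product end up? On the energy of reaction, the blind forecast of 4.0 kcal/mol for the reaction energy in electronic energy between the separate, relaxed molecules of the two sides at ωB97M-V/def2-TZVP//B3LYP-D3(BJ)/def2-SVP in the gas phase lies 1.4 kcal/mol over the calculated value and counts as a hit.

What does the other starting point give? The two partners form a complex ahead of the saddle point, and from there the same saddle point has a barrier in electronic energy above the complex of the two partners at ωB97M-V/def2-TZVP//B3LYP-D3(BJ)/def2-SVP in the gas phase that comes to 30.7 kcal/mol.

What do other levels give on the same geometries? Side by side, keeping the structures of the saddle point and of the minima on both sides as B3LYP-D3(BJ)/def2-SVP gave them, the barrier in electronic energy above the separated molecules in the gas phase is 25.7 kcal/mol at B3LYP-D3(BJ)/def2-SVP, 30.9 kcal/mol at B3LYP/6-31G(d), 28.5 kcal/mol at B3LYP-D3(BJ)/def2-TZVP, 27.4 kcal/mol at M06-2X/def2-TZVP and 26.0 kcal/mol at ωB97M-V/def2-TZVP.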